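The isopropoxy member: `CC(C)O[C:8]1=[CH:9][C@H:4]2[CH2:7][CH2:2][C@@H:1]1[C:3](C#N)=[C:10]2C#N>>CC(C)O[c:8]1[cH:9][cH:4][c:10](C#N)[c:3](C#N)[cH:1]1.[CH2:7]=[CH2:2]`

The methoxymethyl member: `COC[C:8]1=[CH:9][C@H:4]2[CH2:7][CH2:2][C@@H:1]1[C:3](C#N)=[C:10]2C#N>>COC[c:8]1[cH:9][cH:4][c:10](C#N)[c:3](C#N)[cH:1]1.[CH2:7]=[CH2:2]`

One class holds both reactions shown: taken from left to right as drawn, either one is a retro-Diels-Alder loss of an alkene from a bicyclooctadiene to an arene.

Same in both members: a bicyclooctadiene core with bridgehead carbons C1 and C4, linked by three bridges. One bridge is the saturated C2-C7 unit, one is the C3-C10 double bond with a cyano group on each of its carbons, and one is the C9-C8 double bond. Left-hand side of each reaction: that single bicyclic molecule. Right-hand side: two molecules, a dicyano arene and ethene, the ethene being built from C2 and C7.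

Gone on the right: two bonds, C4-C7 and C1-C2. New on the right: C2-C7 rises to a double bond, and C1, C3, C10, C4, C9 and C8 make up the arene ring. In that ring, C4-C9, C4-C10, C8-C1 and C1-C3, drawn single on the left, gain double-bond character. C9-C8 and C3-C10, drawn double on the left, are arene bonds on the right.

The one change between the members is the group on C8. The isopropoxy member carries an isopropoxy group, attached through its oxygen; the methoxymethyl member carries a methoxymethyl group, attached through its methylene carbon. On the left, C8 is a doubly bonded bridge carbon next to bridgehead C1, which loses C1-C2, and two bonds away from C4, which loses C4-C7. On the right, the group stands on arene carbon C8, between C1 and C9.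

A reaction energy is, for both members, the difference between the separate, relaxed molecules of the two sides, left-hand side subtracted from right-hand side; only the kind of energy changes; level and medium stay B3LYP-D3(BJ)/def2-SVP and the gas phase; two reaction energies within 1.0 kcal/mol of each other are too close to call; otherwise the more negative one is named as the lower; the same structures, optimised at B3LYP-D3(BJ)/def2-SVP, are used for both kinds of energy, and the harmonic frequencies come from that level; in the free energies the temperature is 298.15 K and each molecule is an ideal gas at 1 atm; one molecule ends as two in both reactions: translation and rotation are gained at the cost of vibration, a gain of entropy that the free energy counts and the electronic energy does not.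

In electronic energy, 3.8 kcal/mol is computed as the reaction energy of the isopropoxy member, 5.0 kcal/mol as that of the methoxymethyl member; the isopropoxy member's reaction energy is the lower of the two, by 1.2 kcal/mol.

The isopropoxy member has a reaction energy of -13.0 kcal/mol in free energy, the methoxymethyl member one of -11.8 kcal/mol; the isopropoxy member's reaction energy is the lower of the two, by 1.2 kcal/mol.

The difference, the methoxymethyl member's reaction energy less the isopropoxy member's, is what a formal exchange would cost or give: the methoxymethyl member's reaction forwards together with the isopropoxy member's backwards.

As the kind of energy changes, the isopropoxy member's reaction energy shifts by -16.8 kcal/mol, the methoxymethyl member's by -16.8 kcal/mol; the difference is +1.2 kcal/mol both times: unchanged to the tenth.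

For 74 counted pairs from 79 reactions of the class, 0.2 kcal/mol is the median size of a difference's change, 16.3 kcal/mol that of a reaction energy's shift; in eight pairs out of ten the change is 0.7 kcal/mol or less; 34 pairs can be ranked in electronic energy, and in free energy the ranking is unchanged in 32, reversed in none and lost, as too close, in 2; the pairs counted for the class include this pair.

Given a further pair from this class, estimate the difference in free energy by the one in electronic energy; eight times out of ten the two lie within 0.7 kcal/mol; in 32 of the 34 ranked pairs the lower member stays the same; single reaction energies are shifted at least twice as much, 16.3 kcal/mol against 0.2 kcal/mol in the median; agreement between the two settings is counted; the accuracy of the harmonic treatment is a separate matter.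

In this pair the difference is the same to the tenth at both settings, within the rule's 0.7 kcal/mol; and the isopropoxy member keeps the lower reaction energy from electronic energy to free energy.

How often such an estimate holds was counted on some computed cases of the class; for further cases it may hold less often.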